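Let us read the two drawings before we ask for any energy. In `C=C[C:5]#[N+:4][O-:3]` the carbon C5 bears a vinyl group and is triply bonded to N4, which carries the formal positive charge, and O3 carries the negative one. In `C=CCN1C(=O)[CH:6]=[CH:1]C1=O` the carbons C6 and C1 are doubly bonded inside a ring of five atoms, each next to a carbonyl group, and the ring nitrogen bears an allyl group. To reach `C=CCN1C(=O)[C@H:6]2[C:5](C=C)=[N:4][O:3][C@H:1]2C1=O`, C5-C6 forms and O3-C1 forms. The reacting atoms make a ring of five atoms at the transition state.

What would one say from the structures alone? The forecaster reasoned that the two carbonyl groups make the ring alkene electron-poor and a good partner for the dipole. It reasoned that the vinyl group on C5 spreads charge at the transition state, which should take the barrier under that of an unactivated alkene. For the reaction energy the forecaster argued that trading pi bonding for two strong sigma bonds should release a great deal of energy. It expected the lost conjugation between alkene and carbonyl groups to temper this slightly.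

Now we need a convention, and we state it once: what follows is electronic energy at ωB97M-V/def2-TZVP on geometries from B3LYP-D3(BJ)/def2-SVP in the gas phase wherever nothing else is named, with each barrier counted from the separated molecules. For the climb to the saddle point we obtain a barrier in electronic energy above the separated molecules at ωB97M-V/def2-TZVP//B3LYP-D3(BJ)/def2-SVP in the gas phase that comes to 7.2 kcal/mol. The blind forecast of 10.0 kcal/mol for the barrier in electronic energy above the separated molecules at ωB97M-V/def2-TZVP//B3LYP-D3(BJ)/def2-SVP in the gas phase lies 2.8 kcal/mol over the calculated value. On the other side of the hill, the blind forecast of -49.0 kcal/mol for the reaction energy in electronic energy between the separate, relaxed molecules of the two sides at ωB97M-V/def2-TZVP//B3LYP-D3(BJ)/def2-SVP in the gas phase lies 1.9 kcal/mol over the calculated value and counts as a hit.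

We walk along the kinds of energy next. With the vibrational ground level included we have a barrier in electronic energy with zero-point energy above the separated molecules at ωB97M-V/def2-TZVP//B3LYP-D3(BJ)/def2-SVP in the gas phase that comes to 8.3 kcal/mol. The thermal step comes after that: going from electronic energy to enthalpy at B3LYP-D3(BJ)/def2-SVP in the gas phase moves the barrier, counted from the separated molecules, by 0.4 kcal/mol, which counts as about the same. Free energy is another matter, and the calculation finds a barrier in free energy (harmonic, 1 atm) above the separated molecules at ωB97M-V/def2-TZVP//B3LYP-D3(BJ)/def2-SVP in the gas phase that comes to 21.6 kcal/mol. The standard state of a free energy for dissolved species is a concentration of one mole per litre instead of the pressure of one atmosphere. Quoted that way, the same saddle point shows a barrier in free energy (harmonic, 1 M) above the separated molecules at ωB97M-V/def2-TZVP//B3LYP-D3(BJ)/def2-SVP in the gas phase that comes to 19.7 kcal/mol. Treating the low modes after Grimme, we get a barrier in free energy (low modes after Grimme, 1 M) above the separated molecules at ωB97M-V/def2-TZVP//B3LYP-D3(BJ)/def2-SVP in the gas phase that comes to 20.1 kcal/mol.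

Last, from where do we count? The two partners form a complex, and from that zero the computed value is a barrier in electronic energy above the complex of the two partners at ωB97M-V/def2-TZVP//B3LYP-D3(BJ)/def2-SVP in the gas phase that comes to 14.6 kcal/mol.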